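How high is the barrier of the step `C[C:3](=[O:5])/[CH:6]=[C:2](/c1cc(F)cc(F)c1)[CH3:4]>>C/[C:3]([OH:5])=[CH:6]/[C:2](c1cc(F)cc(F)c1)=[CH2:4]`, and how far does that number differ from one level of theory to the next?

H4-O5 has to form and H4-C4 has to break. H4 is bound to the methyl carbon C4 and has to reach the carbonyl oxygen O5, at the other end of the chain C4, C2, C6, C3, O5. Along that chain the drawn bonds change as well: C4-C2 rises to a double bond, C2-C6 drops to a single bond, C6-C3 rises to a double bond and C3-O5 drops to a single bond. As drawn, from left to right, this step is a [1,5] sigmatropic shift of hydrogen from a methyl group, cis to the carbonyl group, to the oxygen of an enone or enal, giving a dienol. C2 also carries a benzene ring with two fluorine atoms, and C3 carries a methyl group of its own.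

The saddle point and the minima on both sides were optimised at B3LYP-D3(BJ)/def2-SVP in the gas phase, and each further level is a single point on those structures. Two questions stand open. What does moving H4 cost at the level of the optimisation, and what do the barrier and the reaction energy come to at the other levels?

Energies are given in electronic energy at B3LYP-D3(BJ)/def2-SVP in the gas phase and a barrier is counted from the reactant at its lowest located minimum, unless something else is named. Moving H4 from C4 to O5 costs a barrier of 26.3 kcal/mol at B3LYP-D3(BJ)/def2-SVP in the gas phase, in electronic energy, above the reactant at its lowest located minimum. The step as drawn comes with a 9.9 kcal/mol reaction energy at B3LYP-D3(BJ)/def2-SVP in the gas phase, in electronic energy, between the reactant and the product, each at its lowest located minimum.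

The next single point changes the basis set alone. Here the calculation has a barrier of 27.3 kcal/mol at B3LYP-D3(BJ)/def2-TZVP//B3LYP-D3(BJ)/def2-SVP in the gas phase, in electronic energy, above the reactant at its lowest located minimum. For the reaction this single point yields a 9.3 kcal/mol reaction energy at B3LYP-D3(BJ)/def2-TZVP//B3LYP-D3(BJ)/def2-SVP in the gas phase, in electronic energy, between the reactant and the product, each at its lowest located minimum. Going from B3LYP-D3(BJ)/def2-SVP to B3LYP-D3(BJ)/def2-TZVP//B3LYP-D3(BJ)/def2-SVP, in electronic energy in the gas phase, moves the barrier, counted from the reactant at its lowest located minimum, by 1.0 kcal/mol: the two values count as about the same.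

Then comes another single point. The saddle point stands at a barrier of 30.1 kcal/mol at B3LYP/6-31G(d)//B3LYP-D3(BJ)/def2-SVP in the gas phase, in electronic energy, above the reactant at its lowest located minimum. The product end of the step has a 15.5 kcal/mol reaction energy at B3LYP/6-31G(d)//B3LYP-D3(BJ)/def2-SVP in the gas phase, in electronic energy, between the reactant and the product, each at its lowest located minimum. Going from B3LYP-D3(BJ)/def2-SVP to B3LYP/6-31G(d)//B3LYP-D3(BJ)/def2-SVP, in electronic energy in the gas phase, raises the barrier, counted from the reactant at its lowest located minimum, by 3.8 kcal/mol.

A different functional comes next, on the basis set of the optimisation. Its single point yields a barrier of 24.6 kcal/mol at PBE0-D3(BJ)/def2-SVP//B3LYP-D3(BJ)/def2-SVP in the gas phase, in electronic energy, above the reactant at its lowest located minimum. For the reaction it has a 9.2 kcal/mol reaction energy at PBE0-D3(BJ)/def2-SVP//B3LYP-D3(BJ)/def2-SVP in the gas phase, in electronic energy, between the reactant and the product, each at its lowest located minimum. Going from B3LYP-D3(BJ)/def2-SVP to PBE0-D3(BJ)/def2-SVP//B3LYP-D3(BJ)/def2-SVP, in electronic energy in the gas phase, lowers the barrier, counted from the reactant at its lowest located minimum, by 1.7 kcal/mol.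

The third functional appears on that basis set too. The saddle point now stands at a barrier of 28.3 kcal/mol at ωB97X-D/def2-SVP//B3LYP-D3(BJ)/def2-SVP in the gas phase, in electronic energy, above the reactant at its lowest located minimum. The reaction comes with a 10.4 kcal/mol reaction energy at ωB97X-D/def2-SVP//B3LYP-D3(BJ)/def2-SVP in the gas phase, in electronic energy, between the reactant and the product, each at its lowest located minimum. Going from B3LYP-D3(BJ)/def2-SVP to ωB97X-D/def2-SVP//B3LYP-D3(BJ)/def2-SVP, in electronic energy in the gas phase, raises the barrier, counted from the reactant at its lowest located minimum, by 2.0 kcal/mol.

The last single point keeps that functional and changes the basis set. This single point yields a barrier of 29.1 kcal/mol at ωB97X-D/def2-TZVP//B3LYP-D3(BJ)/def2-SVP in the gas phase, in electronic energy, above the reactant at its lowest located minimum. For the reaction it has a 10.0 kcal/mol reaction energy at ωB97X-D/def2-TZVP//B3LYP-D3(BJ)/def2-SVP in the gas phase, in electronic energy, between the reactant and the product, each at its lowest located minimum. Going from B3LYP-D3(BJ)/def2-SVP to ωB97X-D/def2-TZVP//B3LYP-D3(BJ)/def2-SVP, in electronic energy in the gas phase, raises the barrier, counted from the reactant at its lowest located minimum, by 2.8 kcal/mol.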